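Which bonds have to be made and which broken, by atom label, in the step `[Cl:7][C:4][Cl:3].CC(C)(C)OC[C:6]#[CH:5]>>CC(C)(C)OC[C:6]1=[CH:5][C@:4]1([Cl:7])[Cl:3]`, and what stands at the atoms that carry them?

The step drawn here, read from left to right, is an addition of a singlet carbene to an alkyne (a cyclopropene forms).

Two bonds have to be made, C4-C5 and C4-C6, each of them new on the product side. No pair of atoms bonded on the left stands unbonded on the right. The one other change in the drawing is at C5-C6, a triple bond on the left and a double bond on the right.

The left side holds two molecules. The first, `[Cl:7][C:4][Cl:3]`, is dichlorocarbene: its one carbon, C4, carries two chlorine atoms, has two bonds in all and bears no formal charge. The second, `[CH:5]#[C:6]COC(C)(C)C`, is the tert-butyl ether of propargyl alcohol. Its triple bond lies at the end of the chain: C5 is the terminal carbon and carries one hydrogen, and C6 carries the methylene group that leads to the ether oxygen.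

The right side holds one molecule, `CC(C)(C)OC[C:6]1=[CH:5][C:4]1([Cl:7])[Cl:3]`. Every atom of the two molecules on the left stands in this one molecule. It holds a three-membered ring of carbon atoms. C4 has four bonds there, two of them the new ones.

The class is one in which two molecules become one; a single level serves throughout, B3LYP-D3(BJ)/def2-SVP in the gas phase, for geometries and harmonic frequencies too; each reaction energy is the difference between the separate, relaxed molecules of the two sides: what the product side has, less what the reactant side has. This step's reaction energy is -73.9 kcal/mol in electronic energy and -70.3 kcal/mol with zero-point energy: a correction of +3.6 kcal/mol. Every vibration keeps some energy even at absolute zero, its zero-point energy; one molecule made from two has more vibrations than the two had together. Taking every class together, over 22,029 computed steps in which two molecules become one, none larger than 28 non-hydrogen atoms, the middle one of the corrections is +4.5 kcal/mol; four in five stay between +3.4 kcal/mol and +5.6 kcal/mol; where no class is known, add 4.5 kcal/mol to the electronic reaction energy and keep a margin of 1.1 kcal/mol. That count is mostly of cycloadditions, though, and a whole class of any kind can lie outside its margin. In this class by itself 239 steps are counted: a median correction of +3.7 kcal/mol, with four in five from +3.4 kcal/mol to +3.9 kcal/mol; the step told here stands inside that range. Knowing the class sharpens the estimate: add 3.7 kcal/mol to the electronic reaction energy of a further step to reach the one with zero-point energy, margin 0.3 kcal/mol (how far that range reaches from its median); the margins told here describe the correction's spread, not the reaction energy's accuracy. This step by the coarser rule: -69.4 kcal/mol, against -70.3 kcal/mol from the calculation, a gap of 0.9 kcal/mol, inside that rule's margin of 1.1 kcal/mol. By the class's median, -73.9 kcal/mol plus 3.7 kcal/mol, the estimate for this step is -70.2 kcal/mol: a gap of 0.1 kcal/mol to the computed -70.3 kcal/mol, inside the class's margin of 0.3 kcal/mol; on this step the class's rule is the closer of the two.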